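`ClC=[C:7]=[O:6].C[C:3](C)=[C:9]=O`

The bonds to make are C3-C7 and C9-O6 in `ClC=[C:7]=[O:6].C[C:3](C)=[C:9]=O>>C[C:3]1(C)/[C:7](=C/Cl)[O:6][C:9]1=O`. As drawn, from left to right, this step is a [2+2] cycloaddition of two ketenes to a 4-alkylidene beta-lactone (the diketene type).

One molecule is chloroketene, `[O:6]=[C:7]=CCl`. Its central carbon, C7, carries a double bond to O6 on one side and, on the other, a double bond to a carbon that bears one chlorine and one hydrogen. The other molecule is dimethylketene, `C[C:3](C)=[C:9]=O`. Its central carbon, C9, carries a double bond to an unlabelled oxygen and a double bond to C3, and C3 bears the two methyl groups. Each ketene brings two neighbouring atoms to the reaction: C7 and O6 from chloroketene, C3 and C9 from dimethylketene.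

The two pairs join crosswise. C3-C7 forms as the new carbon-carbon bond, linking the dimethyl carbon to the central carbon of chloroketene. C9-O6 forms as the new carbon-oxygen bond, linking the central carbon of dimethylketene to the oxygen of chloroketene. C3-C9 drops to a single bond, and C7-O6 drops to a single bond. Neither of these two pairs comes apart, so no bond breaks outright. The chlorine-bearing carbon and the oxygen on C9 take no new bond, and each keeps its double bond.

The product is `C[C:3]1(C)[C:9](=O)[O:6]/[C:7]1=C\Cl`, and what is new in it is a four-membered ring of C3, C7, O6 and C9. C3 is now a ring carbon with its two methyl groups. C7 bears the ring oxygen and a double bond out of the ring to the chlorine-bearing carbon, with the chlorine on the same side of that double bond as O6. C9 is the carbonyl carbon of the lactone.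

Counted from the separated molecules; in this class two molecules meet at the saddle point; all at B3LYP-D3(BJ)/def2-SVP, geometries and harmonic frequencies too, as ideal gases at 298.15 K and 1 atm each. The Gibbs free energy of activation is the electronic barrier plus the changes in zero-point energy and thermal enthalpy, plus the entropy term, which is minus the temperature times the change in entropy. In electronic energy 8.8 kcal/mol, in free energy 23.6 kcal/mol: this reaction's correction comes to +14.8 kcal/mol. The entropy term alone comes to +14.0 kcal/mol: at the saddle point two molecules move as one unit, and free motion has turned into vibration. 272 reactions counted for the class: a median correction of +14.0 kcal/mol, four in five between +13.1 kcal/mol and +14.9 kcal/mol; here it lies inside that range. Among these reactions a correction of +14.0 kcal/mol brought the electronic barrier to the one in free energy, within a margin of 0.9 kcal/mol, in at least four cases in five. Here: 22.8 kcal/mol by the sum, 23.6 kcal/mol by the calculation: 0.8 kcal/mol apart, inside the margin.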